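`O=[C:8](O[CH2:4][CH:3]=O)[OH:7]`

Four bonds have to change in this step. C4-C8 forms and C3-O7 forms, while C4-C3 breaks and C8-O7 breaks. The starting material is `O=[C:8](O[CH2:4][CH:3]=O)[OH:7]`, a carbonic acid monoester whose ester oxygen carries the methylene carbon C4, which in turn carries the aldehyde carbon C3. The hydroxyl oxygen O7 sits on the carbonyl carbon C8. In effect the formyl carbon and the hydroxyl group swap partners: C3 leaves C4 and takes up O7, and C4 takes up C8 in its place. The products are `O=[C:8]1O[CH2:4]1`, a three-membered ring made of C8, the ester oxygen and C4, and `O=[CH:3][OH:7]`, which holds C3 and O7. At the saddle point the reacting atoms C4, C3, O7 and C8 form a ring of four atoms.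

The saddle point and the minima on both sides of it were optimised at B3LYP-D3(BJ)/def2-SVP, and every other level is a single point on those structures. Two questions are open for somebody who wants to quote a number for this step. How high is the barrier for this four-atom exchange? And how far does that number differ from one level to another?

A word on conventions comes before the energies: what follows is electronic energy at B3LYP-D3(BJ)/def2-SVP in the gas phase wherever nothing else is named, with each barrier counted from the minimum at the reactant end of the path. For the climb to the saddle point, keeping the structures of the saddle point and of the minima on both sides as B3LYP-D3(BJ)/def2-SVP gave them, the barrier in electronic energy above the minimum at the reactant end of the path in the gas phase is 95.6 kcal/mol at B3LYP-D3(BJ)/def2-SVP, 96.2 kcal/mol at B3LYP/def2-SVP, 96.1 kcal/mol at M06-2X/def2-TZVP and 95.4 kcal/mol at ωB97M-V/def2-TZVP.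

The energy of the step as a whole comes next. The geometry's own level returns a 29.7 kcal/mol reaction energy in electronic energy between the minima at the two ends of the path at B3LYP-D3(BJ)/def2-SVP in the gas phase. With the dispersion term left out, the result is a 28.2 kcal/mol reaction energy in electronic energy between the minima at the two ends of the path at B3LYP/def2-SVP//B3LYP-D3(BJ)/def2-SVP in the gas phase. The third level yields a 30.0 kcal/mol reaction energy in electronic energy between the minima at the two ends of the path at M06-2X/def2-TZVP//B3LYP-D3(BJ)/def2-SVP in the gas phase. The fourth yields a 28.8 kcal/mol reaction energy in electronic energy between the minima at the two ends of the path at ωB97M-V/def2-TZVP//B3LYP-D3(BJ)/def2-SVP in the gas phase.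

Now the shifts of the barrier, in the same order of levels. As for the dispersion term, at B3LYP-D3(BJ)/def2-SVP, in electronic energy, the D3(BJ) dispersion term moves the barrier, counted from the minimum at the reactant end of the path, by 0.6 kcal/mol, which counts as about the same. Then, set against B3LYP-D3(BJ)/def2-SVP, M06-2X/def2-TZVP//B3LYP-D3(BJ)/def2-SVP moves the barrier, counted from the minimum at the reactant end of the path, by 0.5 kcal/mol, which counts as about the same, both in electronic energy in the gas phase. Finally, set against B3LYP-D3(BJ)/def2-SVP, ωB97M-V/def2-TZVP//B3LYP-D3(BJ)/def2-SVP moves the barrier, counted from the minimum at the reactant end of the path, by 0.2 kcal/mol, which counts as about the same, both in electronic energy in the gas phase.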